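Two new bonds have to be made in `C[CH:8]=[C:5]=O.ClC=[C:3]=[O:9]>>C[C@H:8]1[C:5](=O)[O:9]/[C:3]1=C\Cl`, C8-C3 and C5-O9. Nothing is cut through: C8-C5 drops to a single bond, and C3-O9 drops to a single bond. Both partners are ketenes, each a chain of two cumulated double bonds, carbon to carbon and carbon to oxygen. In `C[CH:8]=[C:5]=O`, C8 carries a methyl group and one hydrogen, and C5 is the middle carbon of the chain, double-bonded to C8 and to its own oxygen. In `[O:9]=[C:3]=CCl`, the carbon carrying chlorine and one hydrogen is double-bonded to C3, the middle carbon, and C3 is double-bonded to O9.

The two partners contribute different parts of their chains. From the methyl-bearing ketene, the carbon-carbon unit C8 and C5 enters the ring, and its oxygen stays outside as a carbonyl oxygen. From the chlorine-bearing ketene, the carbon-oxygen unit C3 and O9 enters the ring, and the carbon that carries chlorine stays outside. The product `C[C@H:8]1[C:5](=O)[O:9]/[C:3]1=C\Cl` holds a four-membered ring of three carbons and one oxygen. Going round it, C8 is bonded to C3, C3 to O9, O9 to C5, and C5 back to C8. C8 ends as a stereocentre with four single bonds, to the methyl group, hydrogen, C5 and C3. C5 now bears two oxygens, the carbonyl oxygen and O9, so the ring is a lactone. C3 retains its double bond to the chlorine-bearing carbon, which is now exocyclic. The drawings leave one question open: how high does the saddle point between the two ends of this step lie?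

Energies are electronic, at B3LYP-D3(BJ)/def2-SVP; the barrier is counted from the complex of the two partners; each number in a solvent rests on single points at the gas-phase geometries and is set against the gas phase; 0.5 kcal/mol or less counts as about the same. For this saddle point the calculation gives a barrier of 14.7 kcal/mol in the gas phase. Acetonitrile lowers the barrier by 9.4 kcal/mol in the conductor-like model and lowers it by 9.5 kcal/mol in SMD. Toluene lowers the barrier by 5.0 kcal/mol in the conductor-like model and lowers it by 4.4 kcal/mol in SMD. Of the two solvents in the conductor-like model, acetonitrile gives the lower barrier, by 4.4 kcal/mol. The charges are IAO charges. The labelled atoms are C8 and C5 of the methyl-bearing ketene and C3 and O9 of the chlorine-bearing ketene, and at them C8-C3 and C5-O9 form while C8-C5 and C3-O9 drop to single bonds. Signs aside, the labelled atoms bear about as much charge at the transition state as at the reactant end of the path. Take 100 steps computed alike whose labelled atoms bear about as much charge, signs aside, at the transition state: acetonitrile in the conductor-like model lowers the barrier in 48 of them, leaves it about the same in 35 and raises it in 17; this step is among the 48 with the lower barrier; in SMD acetonitrile lowers this step's barrier.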